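Notes on a single step. The forecaster was given the structures, the bonds that change, the level of theory, the medium and the question, and it saw no number from the calculation. So everything in its forecast had to come from reading the drawing.

The reaction as drawn: `C[CH:6]=O.[H]/N=[C:5](/N)[N:3](C)N>>C[NH:3]N.[H]/N=[C:5](/N)[C:6](C)=O`. Here partner A is `C[CH:6]=O`, which bears H6 and C6, and partner B is `[H]/N=[C:5](/N)[N:3](C)N`, which bears N3 and C5.

Reading the drawing myself: C6 carries a methyl group, the carbonyl oxygen and H6. C5 carries an amino group, an imine nitrogen and N3, and N3 carries a methyl group and an amino nitrogen besides C5. Two bonds break, C6-H6 and N3-C5. Two bonds form, C5-C6 and N3-H6. So H6 goes from C6 to N3, and C5 exchanges N3 for C6. The methyl group and oxygen stay on C6, and the methyl group and amino nitrogen stay on N3. At the transition state the reacting atoms form a ring of four atoms.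

The forecaster reasoned from three features of the structures. It thought the C6-H6 bond strong and poorly polarized for hydride release. It reasoned that N3 would be a poor hydrogen acceptor because its lone pair should be partly delocalized into the unit around C5. It expected C5 to pass through a nearly tetrahedral arrangement, which should be resisted by the nitrogen substituents on C5. From these three the forecaster inferred a figure for the barrier. The forecaster reasoned that the exchange pattern was symmetric and that the transition state should be central. It guessed that C6-H6 would be stretched and that N3-H6 would still be long, with H6 placed between its two partners.

Now the calculation, and how high the step is. For the energies, barriers are counted from the separated molecules; unless something else is named they are given in electronic energy, in the gas phase, at ωB97M-V/def2-TZVP//B3LYP-D3(BJ)/def2-SVP. One barrier that comes out is a barrier of 66.2 kcal/mol in electronic energy above the separated molecules at B3LYP-D3(BJ)/def2-SVP in the gas phase. The other, the one these notes go by, is a barrier of 71.3 kcal/mol in electronic energy above the separated molecules at ωB97M-V/def2-TZVP//B3LYP-D3(BJ)/def2-SVP in the gas phase. The blind forecast of 55.0 kcal/mol for the barrier in electronic energy above the separated molecules at ωB97M-V/def2-TZVP//B3LYP-D3(BJ)/def2-SVP in the gas phase lies 16.3 kcal/mol under the calculated value.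

Where does the cost sit? On reshaping the two molecules, the electronic distortion energy of partner B at B3LYP-D3(BJ)/def2-SVP in the gas phase, 27.5 kcal/mol, is smaller than that of partner A, 63.5 kcal/mol. Set against these stands an electronic interaction energy of -24.7 kcal/mol between the two distorted partners at the transition state at B3LYP-D3(BJ)/def2-SVP in the gas phase.

Next, the saddle point itself. It has a single imaginary frequency of 596i cm-1, and the path has a single stage. Looking at the motion in that mode, C6-H6 makes up 70% of the stretching of the four forming and breaking bonds in the imaginary mode. Following H6 along the path, along the path C6-H6 and N3-H6 change together.

What are the distances around H6? On the nitrogen side the optimised structures have N3-H6 measuring 1.02 Å at the product end of the path and N3-H6 measuring 1.07 Å at the transition state. The forecast of 1.30 Å for N3-H6 is 0.23 Å longer than the calculated value.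

On the carbon side the path runs from C6-H6 measuring 1.12 Å at the reactant end of the path to C6-H6 measuring 1.91 Å at the transition state. The forecast of 1.40 Å for C6-H6 is 0.51 Å shorter than the calculated value.

Last question: how far has each bond come at the saddle point? A definition comes in here: by bond order is meant the Wiberg bond order in the IAO basis, by charge the IAO charge, at B3LYP-D3(BJ)/def2-SVP. For the two bonds at H6 and the two at C5, the bond order of N3-H6 at the transition state, 0.69, is larger than that of C5-C6, 0.26, and the bond order of N3-C5 at the transition state, 0.68, is larger than that of C6-H6, 0.14. Put as progress, C6-H6 has made 84% of its change in bond order at the transition state, and N3-H6 has made 76% of its change in bond order. For the carbon skeleton, N3-C5 has made 38% of its change in bond order, and C5-C6 has made 27% of its change in bond order. The four forming and breaking bonds have made 57% of their change in bond order on average. The blind forecast that the transition state would be central holds: the saddle point is central.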